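Start with the groups on the reacting atoms in `CC(=O)OC[C:1](=[C:10]=[O:8])[C:2](C)=[O:5].C[C:9]#[CH:3]>>CC(=O)OC[c:1]1[c:10](=[O:8])[c:9](C)[cH:3][o:5][c:2]1C`. C10 is the central carbon of the ketene, doubly bonded to O8 and to C1. C1 also carries a methylene group bearing the ester group, and it is joined to C2. C2 holds a methyl group and the carbonyl oxygen O5. In the alkyne, C9 carries a methyl group and C3 a hydrogen.

Which bonds are new? Two bonds form, O5-C3 and C10-C9. The product as drawn holds a six-membered ring.

The step drawn here, read from left to right, is a [4+2] cycloaddition of an alpha-oxoketene with an alkyne to a 4H-pyran-4-one.

How high should the climb be? The forecaster expected the alkyne to be a sluggish partner and its methyl group to donate only weakly. The forecaster reasoned that the electron-poor central carbon of the ketene would make that molecule very reactive. It judged that these two influences would pull against each other.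

What should the step release? The forecaster reasoned that two strong sigma bonds would replace an alkyne pi bond and a cumulene pi bond. It expected further driving force from consuming the ketene and from forming a conjugated ring.

So how high is the saddle point? The level is ωB97M-V/def2-TZVP//B3LYP-D3(BJ)/def2-SVP in the gas phase and the energies are given in electronic energy, unless something else is named; a barrier is counted from the separated molecules. The saddle point has a 29.0 kcal/mol barrier in electronic energy above the separated molecules at ωB97M-V/def2-TZVP//B3LYP-D3(BJ)/def2-SVP in the gas phase. The blind forecast of 26.0 kcal/mol for the barrier in electronic energy above the separated molecules at ωB97M-V/def2-TZVP//B3LYP-D3(BJ)/def2-SVP in the gas phase came out 3.0 kcal/mol too low.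

Does that number depend on the method? On the geometries optimised at B3LYP-D3(BJ)/def2-SVP, the saddle point's and those of the minima on both sides, the barrier in electronic energy above the separated molecules in the gas phase comes to 21.6 kcal/mol at B3LYP-D3(BJ)/def2-SVP, 28.6 kcal/mol at M06-2X/6-311+G(d,p), 21.1 kcal/mol at PBE0-D3(BJ)/def2-SVP, 29.1 kcal/mol at ωB97X-D/6-311+G(d,p) and 29.0 kcal/mol at ωB97M-V/def2-TZVP. Each remaining comparison starts from the level of the geometries. Going from B3LYP-D3(BJ)/def2-SVP to M06-2X/6-311+G(d,p)//B3LYP-D3(BJ)/def2-SVP, in electronic energy in the gas phase, raises the barrier, counted from the separated molecules, by 7.0 kcal/mol. The second comparison is this: going from B3LYP-D3(BJ)/def2-SVP to PBE0-D3(BJ)/def2-SVP//B3LYP-D3(BJ)/def2-SVP, in electronic energy in the gas phase, moves the barrier, counted from the separated molecules, by 0.5 kcal/mol, which counts as about the same. In the third, going from B3LYP-D3(BJ)/def2-SVP to ωB97X-D/6-311+G(d,p)//B3LYP-D3(BJ)/def2-SVP, in electronic energy in the gas phase, raises the barrier, counted from the separated molecules, by 7.5 kcal/mol.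

What does a surrounding continuum do? Going from the gas phase to a conductor-like polarizable continuum model of acetonitrile at B3LYP-D3(BJ)/def2-SVP, in electronic energy, raises the barrier, counted from the separated molecules, by 2.7 kcal/mol, and going from the gas phase to the SMD (solvation model based on density) continuum model of acetonitrile at B3LYP-D3(BJ)/def2-SVP, in electronic energy, raises the barrier, counted from the separated molecules, by 3.1 kcal/mol. For the other solvent, going from the gas phase to a conductor-like polarizable continuum model of toluene at B3LYP-D3(BJ)/def2-SVP, in electronic energy, raises the barrier, counted from the separated molecules, by 1.6 kcal/mol, and going from the gas phase to the SMD (solvation model based on density) continuum model of toluene at B3LYP-D3(BJ)/def2-SVP, in electronic energy, raises the barrier, counted from the separated molecules, by 2.1 kcal/mol.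

Where does the step lead?

The path has a reaction energy of -58.4 kcal/mol in electronic energy between the minima at the two ends of the path at B3LYP-D3(BJ)/def2-SVP in the gas phase. It also has a reaction energy of -53.3 kcal/mol in electronic energy between the minima at the two ends of the path at ωB97M-V/def2-TZVP//B3LYP-D3(BJ)/def2-SVP in the gas phase. The step has a reaction energy of -56.0 kcal/mol in electronic energy between the separate, relaxed molecules of the two sides at ωB97M-V/def2-TZVP//B3LYP-D3(BJ)/def2-SVP in the gas phase. The blind forecast of -60.0 kcal/mol for the reaction energy in electronic energy between the separate, relaxed molecules of the two sides at ωB97M-V/def2-TZVP//B3LYP-D3(BJ)/def2-SVP in the gas phase came out 4.0 kcal/mol too low.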